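`[CH2:9]=[N+:2]=[N-:5].CS[C:8]1=[CH:4]C(=O)C=CC1=O`

Start with the ring of five atoms in which the bonds change, and trace it with your finger: C9, N2, N5, C8, C4, and back to C9. The reaction as drawn is `[CH2:9]=[N+:2]=[N-:5].CS[C:8]1=[CH:4]C(=O)C=CC1=O>>CS[C@@:8]12C(=O)C=CC(=O)[C@@H:4]1[CH2:9][N:2]=[N:5]2`. As drawn, from left to right, this step is a 1,3-dipolar cycloaddition of a diazo compound to an alkene.

Take the left-hand partner first. C9 is a methylene carbon, double-bonded to N2, which bears the positive formal charge, and N5 at the end of the chain bears the negative one. On the right you have a six-membered ring with two carbonyl groups. C4 and C8 share one of the ring's two carbon-carbon double bonds, and each of them is bonded to a carbonyl carbon. C8 carries the methylthio group and C4 a hydrogen.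

Now compare the two sides of the arrow. Two bonds form, C9-C4 and N5-C8. C4-C8 drops to a single bond. C9-N2 drops to a single bond. The product holds a new five-membered ring fused to the six-membered one, and its two nitrogens are joined by a double bond. C8 ends up with sulfur, a nitrogen and two carbons on it, while C4 keeps its hydrogen.

You have questions now, so fix the conventions for the answers. The level is B3LYP-D3(BJ)/def2-SVP in the gas phase, the energies are given in electronic energy and a barrier is counted from the complex of the two partners, unless something else is named. Bond orders are Wiberg bond orders in the IAO basis and charges are IAO charges.

Where does the transition state lie? 32% of the stretch of the path in which the bonds change lies before the transition state. The two forming bonds have made 32% of their change in bond order at the transition state, on average: by that measure (under 40% early, over 60% late) it is early; where it lies on the way, in per cent of the stretch, is another measure.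

How high is that saddle point? The calculation gives a barrier that comes to 13.1 kcal/mol in electronic energy above the complex of the two partners at B3LYP-D3(BJ)/def2-SVP in the gas phase. Next to it stands a barrier that comes to 14.4 kcal/mol in electronic energy above the complex of the two partners at ωB97M-V/def2-TZVP//B3LYP-D3(BJ)/def2-SVP in the gas phase.

Which of the two new bonds has come further at the transition state? C9-C4 is further along than N5-C8 at the transition state.

Now keep your eye on C9-C4 and N5-C8, the two bonds that form. 48% into the stretch of the path in which the bonds change, the electronic energy at B3LYP-D3(BJ)/def2-SVP in the gas phase stands at 7.2 kcal/mol above the complex of the two partners; C9-C4 is 1.81 Å long (bond order 0.73), N5-C8 is 2.38 Å long (0.35).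

Do the two new bonds change together or one after the other? Along the path N5-C8 lags behind C9-C4. C9-C4 is half changed at 36% of the stretch of the path in which the bonds change, and N5-C8 is half changed at 65% of that stretch. Along the path the bonds change in one stage.

Now look once again at N5-C8 and C9-C4. 98% into the stretch of the path in which the bonds change, the electronic energy at B3LYP-D3(BJ)/def2-SVP in the gas phase stands at 13.9 kcal/mol below the complex of the two partners; C9-C4 is 1.55 Å long (bond order 0.95), N5-C8 is 1.62 Å long (0.86). Mind you, the path goes on beyond the point at 98% of that stretch: the energy there is still 3.8 kcal/mol above the minimum at the product end of the path. For the whole step you get a -17.7 kcal/mol reaction energy in electronic energy between the minima at the two ends of the path at B3LYP-D3(BJ)/def2-SVP in the gas phase. For steps of this kind the more reliable ωB97M-V/def2-TZVP puts the reaction energy about 8 kcal/mol lower than B3LYP-D3(BJ)/def2-SVP does, which would make it about -26 kcal/mol for this step.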